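Which groups sit on the reacting atoms? The drawing has to answer that before anything else: `C[N+:5](=[CH2:9])[N-:6]C(=O)C(F)(F)F.C[CH:4]=[CH2:1]>>C[N:5]1[CH2:9][C@@H:4](C)[CH2:1][N:6]1C(=O)C(F)(F)F`. N5 carries a positive formal charge, a methyl group and the methylene carbon C9, and N6 carries a negative formal charge and the trifluoroacetyl group. On the alkene, C4 bears a methyl group and C1 is a bare methylene end.

As drawn, from left to right, this step is a 1,3-dipolar cycloaddition of an azomethine imine to an alkene.

C9-C4 forms and N6-C1 forms. C9-N5 drops to a single bond and C4-C1 drops to a single bond. The product `C[C@@H]1CN(C)N(C(=O)C(F)(F)F)C1` holds a five-membered ring. The transition state has the endo shape, with the methyl group as the reference.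

What could be foreseen from this alone? The forecaster reasoned that the trifluoroacetyl group would pull the negative charge into the carbonyl oxygen. It reasoned that this would leave a heavily stabilised dipole, and that the alkene would offer only a small push from its methyl group. The forecaster judged that the barrier would be typical for such a dipole with an unactivated alkene. For the overall energy, the forecaster expected a strongly exothermic trade of two pi bonds for two sigma bonds. It also reasoned that the lost delocalisation into the trifluoroacetyl group would eat part of that gain.

What must be fixed before a barrier can be quoted at all? The setting, unless another is named: electronic energy, ωB97M-V/def2-TZVP//B3LYP-D3(BJ)/def2-SVP, the gas phase, with a barrier measured from the separated molecules.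

How high is the saddle point, then? The calculation arrives at a barrier that comes to 13.1 kcal/mol above the separated molecules, in electronic energy at ωB97M-V/def2-TZVP//B3LYP-D3(BJ)/def2-SVP in the gas phase. The blind forecast of 19.0 kcal/mol for the barrier in electronic energy above the separated molecules at ωB97M-V/def2-TZVP//B3LYP-D3(BJ)/def2-SVP in the gas phase was 5.9 kcal/mol too high.

Does zero-point motion matter? With it included stands a barrier that comes to 14.7 kcal/mol above the separated molecules, in electronic energy with zero-point energy at ωB97M-V/def2-TZVP//B3LYP-D3(BJ)/def2-SVP in the gas phase. What is the enthalpy of activation? It is the heat that must go in at constant pressure to reach the saddle point, with the zero-point and thermal terms counted in. Enthalpy yields a barrier that comes to 14.0 kcal/mol above the separated molecules, in enthalpy at ωB97M-V/def2-TZVP//B3LYP-D3(BJ)/def2-SVP in the gas phase. Free energy is the next question, and here the calculation reports a barrier that comes to 28.0 kcal/mol above the separated molecules, in free energy (harmonic, 1 atm) at ωB97M-V/def2-TZVP//B3LYP-D3(BJ)/def2-SVP in the gas phase. The treatment of the low modes is open to choice, and that choice brings a barrier that comes to 28.1 kcal/mol above the separated molecules, in free energy (low modes after Grimme, 1 atm) at ωB97M-V/def2-TZVP//B3LYP-D3(BJ)/def2-SVP in the gas phase. The standard state is open as well, with a barrier that comes to 26.1 kcal/mol above the separated molecules, in free energy (harmonic, 1 M) at ωB97M-V/def2-TZVP//B3LYP-D3(BJ)/def2-SVP in the gas phase. Both choices combined leave a barrier that comes to 26.2 kcal/mol above the separated molecules, in free energy (low modes after Grimme, 1 M) at ωB97M-V/def2-TZVP//B3LYP-D3(BJ)/def2-SVP in the gas phase.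

From where is all this counted? The two partners also form a complex, and that is a second zero. Counting from it, the saddle point stands at a barrier that comes to 12.8 kcal/mol above the complex of the two partners, in electronic energy at ωB97M-V/def2-TZVP//B3LYP-D3(BJ)/def2-SVP in the gas phase. The same zero in free energy carries a barrier that comes to 18.8 kcal/mol above the complex of the two partners, in free energy (harmonic, 1 atm) at ωB97M-V/def2-TZVP//B3LYP-D3(BJ)/def2-SVP in the gas phase.

Where does the step lead? The separated species show a -45.2 kcal/mol reaction energy between the separate, relaxed molecules of the two sides, in electronic energy at ωB97M-V/def2-TZVP//B3LYP-D3(BJ)/def2-SVP in the gas phase. The blind forecast of -38.0 kcal/mol for the reaction energy in electronic energy between the separate, relaxed molecules of the two sides at ωB97M-V/def2-TZVP//B3LYP-D3(BJ)/def2-SVP in the gas phase was 7.2 kcal/mol too high. The path closes with a -41.6 kcal/mol reaction energy between the minima at the two ends of the path, in electronic energy at ωB97M-V/def2-TZVP//B3LYP-D3(BJ)/def2-SVP in the gas phase. The geometry level shows a -39.0 kcal/mol reaction energy between the minima at the two ends of the path, in electronic energy at B3LYP-D3(BJ)/def2-SVP in the gas phase.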